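`O=[S@@:7]1[CH2:6][CH:2]=[CH:3][C@H:9](c2cccc(F)c2)[O:5]1`

Two bonds have to break, C6-S7 and C9-O5, in this reaction: `O=[S@@:7]1[CH2:6][CH:2]=[CH:3][C@H:9](c2cccc(F)c2)[O:5]1>>O=[S:7]=[O:5].Fc1cccc(/[CH:9]=[CH:3]\[CH:2]=[CH2:6])c1`. The reactant holds a ring of six atoms: reading around it gives S7, C6, C2, C3, C9 and O5. S7 also carries an oxygen outside the ring, and the fluorinated aryl ring stands on C9. As the ring opens, C6-C2 rises to a double bond, C3-C9 rises to a double bond, and O5-S7 rises to a double bond. C2-C3 drops to a single bond. The carbon chain C6, C2, C3, C9 leaves as the diene, and S7 leaves with both of its oxygens.

The step drawn here, read from left to right, is a retro-hetero-Diels-Alder loss of sulfur dioxide from a sultine to a diene.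

How high is the barrier to this change? The answer needs a convention, and here it is plain: unless something else is named, an energy here is an electronic energy at ωB97M-V/def2-TZVP on geometries from B3LYP-D3(BJ)/def2-SVP in the gas phase, and a barrier is counted from the reactant at its lowest located minimum. This step's numbers are for its exo transition state. For the sultine, the calculation finds a barrier in electronic energy above the reactant at its lowest located minimum at ωB97M-V/def2-TZVP//B3LYP-D3(BJ)/def2-SVP in the gas phase that comes to 27.5 kcal/mol.

Is that the only honest figure for this saddle point? The count can also begin elsewhere. The minimum at the reactant end of the path is a starting point of its own. The same saddle point then stands at a barrier in electronic energy above the minimum at the reactant end of the path at ωB97M-V/def2-TZVP//B3LYP-D3(BJ)/def2-SVP in the gas phase that comes to 24.3 kcal/mol.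

What happens to the figure when the geometries stay as they are and the energy is taken at other levels? The barrier in electronic energy above the reactant at its lowest located minimum in the gas phase, always with the saddle point and the minima on both sides as optimised at B3LYP-D3(BJ)/def2-SVP, comes to 21.1 kcal/mol at B3LYP-D3(BJ)/def2-SVP, 27.4 kcal/mol at M06-2X/def2-TZVP, 27.8 kcal/mol at ωB97X-D/6-311+G(d,p) and 27.5 kcal/mol at ωB97M-V/def2-TZVP.

How large is each shift against the level that produced the geometries? Going from B3LYP-D3(BJ)/def2-SVP to M06-2X/def2-TZVP//B3LYP-D3(BJ)/def2-SVP, in electronic energy in the gas phase, raises the barrier, counted from the reactant at its lowest located minimum, by 6.3 kcal/mol. Beside it, going from B3LYP-D3(BJ)/def2-SVP to ωB97X-D/6-311+G(d,p)//B3LYP-D3(BJ)/def2-SVP, in electronic energy in the gas phase, raises the barrier, counted from the reactant at its lowest located minimum, by 6.7 kcal/mol.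

Where does the step lead once the sultine has come apart into sulfur dioxide and the diene? The step has a reaction energy of 5.7 kcal/mol in electronic energy between the minima at the two ends of the path at B3LYP-D3(BJ)/def2-SVP in the gas phase. It also has a reaction energy of 3.7 kcal/mol in electronic energy between the minima at the two ends of the path at ωB97M-V/def2-TZVP//B3LYP-D3(BJ)/def2-SVP in the gas phase.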